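Question: which bonds change in the step `[BH3-:7][NH3+:8].C/[N:6]=[CH:3]/c1cccc(C#N)c1>>[BH2:7][NH2:8].C[NH:6][CH2:3]c1cccc(C#N)c1`, and how high is its barrier?

In the imine `C/[N:6]=[CH:3]/c1cccc(C#N)c1`, N6 bears a methyl group and is joined by a double bond to C3. C3 bears one hydrogen and a benzene ring of six carbons, and that ring carries a cyano group in the meta position relative to C3. In the amine borane `[BH3-:7][NH3+:8]`, B7 and N8 are bonded to each other. B7 bears three hydrogens, H7 among them, and N8 bears three hydrogens, H8 among them. As drawn, B7 has a formal negative charge and N8 a formal positive charge, while the imine has no formal charge.

The step drawn here, read from left to right, is a transfer of two hydrogens from an amine borane to an imine.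

The two hydrogens are H7 on boron and H8 on nitrogen. Two bonds break: B7-H7 and H8-N8. Two bonds form: H7-C3 and H8-N6. In the same step, C3-N6 drops to a single bond. The methyl group, the benzene ring and the cyano group stand outside these changes, and the triple bond of the cyano group is drawn alike on both sides.

New in the amine `C[NH:6][CH2:3]c1cccc(C#N)c1` are one of the two hydrogens on C3 and the one hydrogen on N6, which also bears the methyl group. In `[BH2:7][NH2:8]`, B7 and N8 each bear two hydrogens, and neither has a formal charge.

Both barriers count from the separated molecules, at B3LYP-D3(BJ)/def2-SVP in the gas phase, with geometries and harmonic frequencies of that level; in this class two molecules meet at the saddle point. Added here is the change in zero-point energy, the energy that a molecule's vibrations keep even at absolute zero. The barrier goes from 6.6 kcal/mol in electronic energy to 4.8 kcal/mol with zero-point energy: by -1.8 kcal/mol. 49 reactions counted for the class: a median correction of -1.3 kcal/mol, four in five between -1.9 kcal/mol and -0.8 kcal/mol. What to try on a further reaction of the class: take off 1.3 kcal/mol, allow a margin of 0.6 kcal/mol; at least four cases in five stayed inside that. 6.6 kcal/mol less 1.3 kcal/mol leaves 5.3 kcal/mol; computed: 4.8 kcal/mol; the gap, 0.5 kcal/mol, lies inside the margin.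

How often such an estimate holds was counted on some computed cases of the class; for further cases it may hold less often.

With the geometries unchanged, a better level, ωB97M-V/def2-TZVP, gives this step an electronic barrier of 13.7 kcal/mol.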